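`C[N+:8](C)([O-:6])[CH2:2][C:5]#[C:3]c1cccnc1>>C[N:8](C)[O:6][C:3](c1cccnc1)=[C:5]=[CH2:2]`

`C[N+:8](C)([O-:6])[CH2:2][C:5]#[C:3]C1CCCC1>>C[N:8](C)[O:6][C:3](C1CCCC1)=[C:5]=[CH2:2]`

Each of the two reactions drawn here, read from left to right, is a [2,3] shift of propargylamine N-oxides to O-allenyl hydroxylamines.

The single change between the two structures is the group on C3: the 3-pyridyl member carries a pyridine ring there, the cyclopentyl member a cyclopentane ring. The pyridine ring has six atoms, one of them a ring nitrogen, and one ring carbon stands between that nitrogen and the point of attachment. The cyclopentane ring has five carbons, all saturated, and is attached through one of them. The rest of the drawing is shared. N8 bears two methyl groups, the methylene carbon C2 and O6, with a formal plus charge on N8 and a formal minus charge on O6. C2 is joined to C5, and C5 is triple-bonded to C3. For both reactions, C3-O6 forms and C2-N8 breaks, C3-C5 drops to a double bond, and C5-C2 rises to a double bond. O6 stays on N8 throughout. The changed group sits directly on C3, an atom that gains a bond. Each product is neutral: C3, C5 and C2 make up an allene with a terminal methylene at C2, and C3 holds the member's ring and O6, which still carries the dimethylamino nitrogen.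

Each structure is optimised at B3LYP-D3(BJ)/def2-SVP, and the harmonic frequencies are computed on it at the same level; gaps of 1.0 kcal/mol or less are left uncalled; the level B3LYP-D3(BJ)/def2-SVP and the gas phase apply to every barrier here; either member's barrier starts from the reactant at its lowest located minimum; to get the zero-point-corrected energy, the harmonic vibrations' zero-point energy is added to the electronic energy.

For the 3-pyridyl member the barrier in electronic energy is 12.0 kcal/mol, for the cyclopentyl member it is 13.1 kcal/mol: the two lie 1.1 kcal/mol apart, and the 3-pyridyl member has the lower barrier.

The 3-pyridyl member comes to a barrier of 10.4 kcal/mol in the zero-point-corrected energy, the cyclopentyl member to one of 11.5 kcal/mol; between the two lies a gap of 1.1 kcal/mol, the 3-pyridyl member being the lower.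

The change from electronic energy to the zero-point-corrected energy moves the 3-pyridyl member's barrier by -1.6 kcal/mol and the cyclopentyl member's by -1.6 kcal/mol: taken as the cyclopentyl member's barrier less the 3-pyridyl member's, the gap is +1.1 kcal/mol before the change and after, the same to the tenth.

Among 46 counted pairs that 36 reactions of the class form, a barrier's move has a median size of 1.7 kcal/mol, a gap's move one of 0.1 kcal/mol, and eight of ten gaps move by no more than 0.1 kcal/mol; where the gap is called in electronic energy, in 18 pairs, the order holds in the zero-point-corrected energy in 16, turns in none and is too close to call in 2; this pair is one of those counted.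

When a further pair of the class is taken up, the gap in electronic energy carries over to the zero-point-corrected energy as it is, within 0.1 kcal/mol in eight cases of ten; the barriers themselves move at least twice as far: 1.7 kcal/mol in the median against 0.1 kcal/mol; the 0.1 kcal/mol comes from the spread of the gaps' moves and says nothing of the error of the harmonic treatment.

The gap of this pair moves by 0.0 kcal/mol, which lies within the 0.1 kcal/mol that covers eight cases of ten; the 3-pyridyl member has the lower barrier in electronic energy and in the zero-point-corrected energy alike: the order holds.

How often such an estimate holds was counted on some computed cases of the class; for further cases it may hold less often.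

With the geometries unchanged, a better level, ωB97M-V/def2-TZVP, gives electronic barriers of 21.8 kcal/mol for the 3-pyridyl member and 22.5 kcal/mol for the cyclopentyl member.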